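In `C[C@@H:9]1[C:3](=[O:6])[CH2:1][CH:4]=[C:7]1c1cccc([N+](=O)[O-])c1>>C/[CH:9]=[C:7](\c1cccc([N+](=O)[O-])c1)[CH:4]=[CH2:1].[C-:3]#[O+:6]`, the bonds to be broken are C9-C3 and C1-C3, the two bonds that tie the carbonyl carbon C3 into the ring. No bond forms between atoms that start apart; every other change is a change of order among atoms already joined.

Look at the left side. It is a ketone in a five-membered ring: C3 carries O6 as a carbonyl, with the methylene carbon C1 on one side and C9 on the other. C9 bears a methyl group and a hydrogen and is the drawn stereocentre. C4 and C7 share the ring double bond, and C7 carries the aryl ring, whose nitro group stands meta to the point of attachment. C1 is bonded to C4 and C9 to C7, which completes the ring.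

Take C3 and O6 out and the four carbons C9, C7, C4 and C1 remain as an open chain. The chain ends C9 and C1 each give up their link to C3 and have to make it up inside the chain. C9-C7 rises to a double bond. C4-C1 rises to a double bond. C7-C4 drops to a single bond. The result is a diene with the aryl ring on C7 and the methyl group on C9, and the drawn product has those two groups on the same side of the C9-C7 double bond. C9 is now a double-bond carbon and the drawn stereocentre is gone. C3 leaves with O6 as carbon monoxide, drawn with a triple bond, a minus charge on carbon and a plus charge on oxygen.

How high is the barrier to this extrusion?

Energies are electronic, at B3LYP-D3(BJ)/def2-SVP; the barrier is counted from the minimum at the reactant end of the path; each number in a solvent rests on single points at the gas-phase geometries and is set against the gas phase; 0.5 kcal/mol or less counts as about the same. The calculation assigns the extrusion of C3 and O6 from the ring a barrier of 53.4 kcal/mol in the gas phase. For acetonitrile, the conductor-like model raises the barrier by 2.4 kcal/mol; SMD raises it by 3.8 kcal/mol. For toluene, the conductor-like model raises the barrier by 1.3 kcal/mol; SMD raises it by 2.7 kcal/mol. Of the two solvents in the conductor-like model, acetonitrile gives the higher barrier, by 1.1 kcal/mol. Charges are IAO charges. The labelled atoms are the ring carbons C1, C3, C4, C7 and C9 and the carbonyl oxygen O6 as drawn: C9-C3 and C1-C3 break, C9-C7 and C4-C1 rise to double bonds, C7-C4 drops to a single bond, and C3-O6 goes from the double bond drawn in the ketone to the triple bond drawn in carbon monoxide. Signs aside, the labelled atoms bear 0.38 e less charge at the transition state than at the reactant end of the path. Take 100 steps computed alike whose labelled atoms bear over 0.10 e less charge, signs aside, at the transition state: acetonitrile in the conductor-like model lowers the barrier in 31 of them, leaves it about the same in 35 and raises it in 34; this step is among the 34 with the higher barrier; in SMD acetonitrile raises this step's barrier.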